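`CCO/[C:2](=[C:6](\C)[CH-:9][N+:10]#[C:1]C)[CH3:3]`

In the reactant, H3 is one of the three hydrogens of a methyl group, and the carbon of that group is C3. C3 is attached to C2, which also bears an ethoxy group through its oxygen and is double-bonded to C6. C6 carries a second methyl group and is joined to C9, a carbon with one hydrogen and a formal negative charge. The neighbour of C9 is N10, a nitrogen with a formal positive charge, and a triple bond links N10 to C1, which bears a further methyl group. The reaction as drawn is `CCO/[C:2](=[C:6](\C)[CH-:9][N+:10]#[C:1]C)[CH3:3]>>CCO[C:2](/[C:6](C)=[CH:9]\[N:10]=[CH:1]\C)=[CH2:3]`. The step drawn here, read from left to right, is a [1,6] shift of hydrogen from a methyl group, cis to the dipole on the far carbon of the vinyl group, to the nitrile carbon of a C-vinyl nitrile ylide, giving a 2-azatriene.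

On the right-hand side, C3 has become a methylene end on C2, and the ethoxy group stays on C2. C6 still bears its methyl group, C9 its hydrogen, and C1 now holds the former H3 beside its methyl group. N10 and C9 carry no formal charge on that side. The ethyl part of the ethoxy group takes no part in the drawn change. As drawn, H3-C1 forms and H3-C3 breaks. The chain from C3 to C1 holds six atoms in a row: C3, C2, C6, C9, N10 and C1. Along that chain C3-C2 rises to a double bond, C2-C6 drops to a single bond, C6-C9 rises to a double bond and N10-C1 drops from a triple to a double bond.

By bond order is meant the Wiberg bond order in the IAO basis, by charge the IAO charge. Here the level is B3LYP-D3(BJ)/def2-SVP in the gas phase, energies are told in electronic energy and a barrier is measured from the minimum at the reactant end of the path, save where something else is named. The path runs in one stage. The two bonds to look at along the path are H3-C1 and H3-C3. At 2% of the stretch of the path in which the bonds change, the electronic energy at B3LYP-D3(BJ)/def2-SVP in the gas phase is 3.1 kcal/mol above the minimum at the reactant end of the path, with H3-C1 at 2.16 Å (bond order 0.05), H3-C3 at 1.12 Å (0.89).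

Where does the transition state lie? The transition state comes at 65% of the stretch of the path in which the bonds change. How far have the forming and breaking bonds changed there in bond order? The two forming and breaking bonds have made 41% of their change in bond order at the transition state, on average: by that measure (under 40% early, over 60% late) it is central; where it lies on the way, in per cent of the stretch, is another measure. How high is the barrier? The calculation gives an 8.5 kcal/mol barrier in electronic energy above the minimum at the reactant end of the path at B3LYP-D3(BJ)/def2-SVP in the gas phase. Beside it stands a 12.0 kcal/mol barrier in electronic energy above the minimum at the reactant end of the path at ωB97M-V/def2-TZVP//B3LYP-D3(BJ)/def2-SVP in the gas phase.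

At the transition state the bonds to look at are again H3-C1 and H3-C3. At 65% of the stretch of the path in which the bonds change, the electronic energy at B3LYP-D3(BJ)/def2-SVP in the gas phase is 8.5 kcal/mol above the minimum at the reactant end of the path, with H3-C1 at 1.47 Å (bond order 0.37), H3-C3 at 1.29 Å (0.55). At 65% of that stretch the path is not yet at its end: the energy there lies 29.8 kcal/mol above the minimum at the product end of the path. The step comes out with a -21.3 kcal/mol reaction energy in electronic energy between the minima at the two ends of the path at B3LYP-D3(BJ)/def2-SVP in the gas phase.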